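Notes to self on the ring contraction `NC1N[C:6](=O)[NH:9][CH:3]=[CH:2]1>>[H]/[N:9]=[CH:3]/[CH:2]1C(N)N[C:6]1=O`. What the forecaster could see: the two drawn structures, the list of bonds that change, the method and the medium. What it could not see: any energy, any length, any bond order from the calculation.

The structures first. The reactant `NC1[CH:2]=[CH:3][NH:9][C:6](=O)N1` is a six-membered ring. In it the carbonyl carbon C6 is bonded to two ring nitrogens, one of them N9, and N9 is bonded to C3, which is drawn with a double bond to C2. The product `[H]/[N:9]=[CH:3]/[CH:2]1[C:6](=O)NC1N` has a four-membered ring that holds C6 and C2, and the unit of C3 and N9 hangs outside that ring. To get from one to the other, N9-C6 breaks and C6-C2 forms. Alongside, N9-C3 rises to a double bond and C3-C2 drops to a single bond. The four reacting atoms C6, N9, C3 and C2 make up the ring of the transition state.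

Now the forecast. The forecaster pictured the step as the carbonyl carbon moving from the nitrogen across to the carbon at the other end of the three-atom chain. It reasoned that cutting C6 loose from N9 would give up part of the stabilisation that the two nitrogens lend the carbonyl group. The forecaster thought that C2 should be a willing partner for the new bond, but it judged that the small ring and the lost conjugation would make the product costly. From that cost the forecaster inferred a barrier that should be demanding. The forecaster argued that a climb toward a costly product should put the transition state close to the product side, that is, late. It pictured C6 bridging N9 and C2 there. The forecaster expected the forming bond to be already fairly short, and it expected the breaking bond to be stretched beyond a normal amide bond yet shorter than the forming one.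

On to the calculation, geometry first. The optimised saddle point has a single imaginary frequency of 731i cm-1. For the new bond it shows a C6-C2 distance of 2.22 Å at the transition state, against a C6-C2 distance of 1.56 Å at the product end of the path. The blind forecast of 2.05 Å for C6-C2 at the transition state was 0.17 Å too short. For the other bond the optimised structures have an N9-C6 distance of 1.39 Å at the reactant end of the path and an N9-C6 distance of 2.09 Å at the transition state. On this second length, the forecast of 1.95 Å for N9-C6 was 0.14 Å too short, which counts as a hit.

How far have the bonds come? A convention before that: by bond order is meant the Wiberg bond order in the IAO basis, by charge the IAO charge, at B3LYP-D3(BJ)/def2-SVP. The computed structure carries a bond order of 0.26 for C6-C2 at the transition state and a bond order of 0.29 for N9-C6. Turned into progress, C6-C2 has covered 28% of the way to its product bond order, while N9-C6 has covered 75% of the way to its product bond order. The two bonds that only change order stand with a bond order of 1.51 for N9-C3 and a bond order of 1.31 for C3-C2. For the pair that forms and breaks, the two forming and breaking bonds have made 51% of their change in bond order on average. Where the saddle point lies on the path: the blind forecast that the transition state would be late does not hold: the saddle point is central.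

Charges, for my own bookkeeping. N9 goes from -0.32 e on N9 at the reactant end of the path to -0.55 e on N9 at the transition state. C2 goes from -0.22 e on C2 at the reactant end of the path to -0.34 e on C2 at the transition state.

Finally the energies. Convention: energies are given in electronic energy at ωB97M-V/def2-TZVP//B3LYP-D3(BJ)/def2-SVP in the gas phase, unless something else is named, and a barrier is counted from the minimum at the reactant end of the path. Between the ends of the path the calculation finds a reaction energy of 26.8 kcal/mol in electronic energy between the minima at the two ends of the path at ωB97M-V/def2-TZVP//B3LYP-D3(BJ)/def2-SVP in the gas phase. The climb to the saddle point comes out as an 81.7 kcal/mol barrier in electronic energy above the minimum at the reactant end of the path at ωB97M-V/def2-TZVP//B3LYP-D3(BJ)/def2-SVP in the gas phase. The blind forecast of 55.0 kcal/mol for the barrier in electronic energy above the minimum at the reactant end of the path at ωB97M-V/def2-TZVP//B3LYP-D3(BJ)/def2-SVP in the gas phase was 26.7 kcal/mol too low.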